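`[CH:6]#[N+:4][O-:3].COC(=O)[C:5](C(F)(F)F)=[O:1]`

Let me start with what has to change. Two bonds have to form: C6-O1 and O3-C5. Nothing has to break outright. O1-C5 drops to a single bond. C6-N4 goes from a triple bond to a double bond. I write the reaction down before I go on: `[CH:6]#[N+:4][O-:3].COC(=O)[C:5](C(F)(F)F)=[O:1]>>COC(=O)[C@:5]1(C(F)(F)F)[O:3][N:4]=[CH:6][O:1]1`. The step drawn here, read from left to right, is a 1,3-dipolar cycloaddition of a nitrile oxide to a carbonyl group.

I take `[CH:6]#[N+:4][O-:3]` now. C6 carries one hydrogen and is joined to N4 by a triple bond. N4 carries the positive formal charge. O3 is bonded to N4 and carries the negative one. So this molecule offers two ends, C6 and O3.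

Now the other molecule, `COC(=O)[C:5](=[O:1])C(F)(F)F`. C5 is a carbonyl carbon, double-bonded to O1. It bears a trifluoromethyl group and an ester group. The ester group stays on C5 in the drawing, and so does the trifluoromethyl group. The pairing of the ends is fixed: O1 goes to C6, and O3 goes to C5.

I check this against `COC(=O)[C@@:5]1(C(F)(F)F)[O:1][CH:6]=[N:4][O:3]1`. I count the ring: C5, O3, N4, C6, O1. Five atoms. O3 is still on N4, and N4 is still on C6. C5 now has four single bonds. I commit to that reading.

The drawing gives atoms and bonds. Heights and distances are still open, so I fix my terms. I settle this now: unless something else is named, an energy here is an electronic energy at B3LYP-D3(BJ)/def2-SVP in the gas phase, and a barrier is counted from the complex of the two partners. For the bonds, bond orders are Wiberg bond orders in the IAO basis.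

I walk the path from the reactant end. Along the path the bonds change in one stage. Where does the transition state lie? The transition state comes at 41% of the stretch of the path in which the bonds change. At that spot I look at C6 and O1, then at O3 and C5. 41% into the stretch of the path in which the bonds change, the electronic energy at B3LYP-D3(BJ)/def2-SVP in the gas phase stands at 14.6 kcal/mol above the complex of the two partners; C6-O1 is 1.95 Å long (bond order 0.33), O3-C5 is 2.12 Å long (0.30). How high is the barrier? The climb comes out as a 14.6 kcal/mol barrier in electronic energy above the complex of the two partners at B3LYP-D3(BJ)/def2-SVP in the gas phase, and as a 15.3 kcal/mol barrier in electronic energy above the complex of the two partners at ωB97M-V/def2-TZVP//B3LYP-D3(BJ)/def2-SVP in the gas phase. How far have the bond changes come there? Judged by how far the bond changes have come at the transition state, 30% on average (under 40% early, over 60% late), the transition state is early; the per cent of the stretch says where it lies on the way, which is another measure.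

I look at C6-O1 and O3-C5 once more. 96% into the stretch of the path in which the bonds change, the electronic energy at B3LYP-D3(BJ)/def2-SVP in the gas phase stands at 20.3 kcal/mol below the complex of the two partners; C6-O1 is 1.38 Å long (bond order 1.00), O3-C5 is 1.57 Å long (0.85). The point at 96% of that stretch is not the path's end: its energy stands 6.8 kcal/mol above the minimum at the product end of the path. The step carries a reaction energy in electronic energy between the minima at the two ends of the path at B3LYP-D3(BJ)/def2-SVP in the gas phase that comes to -27.1 kcal/mol. With the geometries unchanged, a better level, ωB97M-V/def2-TZVP, gives this step a reaction energy of -35.6 kcal/mol.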